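Student: What happens to this molecule in this step, and how much does it cost?

Tutor: Let us start with the groups on the drawing, `c1ccc([C:3]#[N+:9][N-:1][C:2](c2cccnc2)=[O:5])cc1>>c1ccc(-[c:3]2[o:5][c:2](-c3cccnc3)[n:1][n:9]2)cc1`. On the left, C3 carries the phenyl ring and is drawn with a triple bond to N9, which bears a formal plus charge. N9 is joined to N1, which bears a formal minus charge. N1 is bonded to C2, and C2 carries the pyridine ring and a double bond to O5. So an open chain runs from C3 through both nitrogens and C2 out to the oxygen, and its two ends are C3 and O5. The product on the right has a five-membered ring holding two carbons, two nitrogens and one oxygen, with the phenyl and pyridine rings as its substituents, and it is drawn with formal charges nowhere.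

As drawn, from left to right, this step is a ring closure of an N-acyl nitrile imine to a 1,3,4-oxadiazole.

One new bond closes the ring: C3-O5. Within the chain, C2-O5 drops to a single bond, C3-N9 drops from a triple to a double bond and N1-C2 gains double-bond character. That leaves several open questions. How close have C3 and O5 come at the saddle point? How far have the bonds of the chain moved by then? Do the changes run in one sweep or in separate stages? What happens to the charges at the two ends of the new bond?

The bond orders are of Wiberg's kind, in the IAO basis and the charges are IAO charges, at B3LYP-D3(BJ)/def2-SVP. The optimised structure has C3-O5 at 2.31 Å at the transition state, to set beside C3-O5 at 1.36 Å at the product end of the path. For the new bond the calculation has a bond order of 0.21 for C3-O5 at the transition state, and C3-O5 has made 16% of its change in bond order. Along the chain, the same structure has a bond order of 1.21 for N1-C2, a bond order of 2.21 for C3-N9 and a bond order of 1.59 for C2-O5. The saddle point is early, and along the path the bonds change in one stage. This saddle point carries a single imaginary frequency of 192i cm-1.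

Now the two ends of the new bond. At the carbon end, the calculation places C3 with a charge of 0.11 e at the reactant end of the path beside C3 with a charge of 0.20 e at the transition state. At the oxygen end, the pair is O5 with a charge of -0.48 e at the reactant end of the path and O5 with a charge of -0.47 e at the transition state.

That brings us to your second question, the cost. Unless something else is named, an energy here is a free energy (harmonic, 1 atm) at ωB97M-V/def2-TZVP on geometries from B3LYP-D3(BJ)/def2-SVP in the gas phase, and a barrier is counted from the minimum at the reactant end of the path. The climb to the saddle point comes out as a 5.7 kcal/mol barrier in free energy (harmonic, 1 atm) above the minimum at the reactant end of the path at ωB97M-V/def2-TZVP//B3LYP-D3(BJ)/def2-SVP in the gas phase. And where does the step end? The path closes with a reaction energy of -36.5 kcal/mol in free energy (harmonic, 1 atm) between the minima at the two ends of the path at ωB97M-V/def2-TZVP//B3LYP-D3(BJ)/def2-SVP in the gas phase.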